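The starting molecule is a three-membered ring of one nitrogen and two carbons; the ring nitrogen bears a hydroxyl group, and one ring carbon bears an amino group and a hydrogen. The product is an open chain. The whole step reads `O[N:7]1C[CH:8]1[NH2:3]>>O[NH:7]C[C-:8]=[NH2+:3]`. N7-H8 forms, while C8-H8 and C8-N7 break.

The Wiberg bond orders (IAO basis, at B3LYP-D3(BJ)/def2-SVP) of the bonds that change, each at the reactant end of the path, at the transition state and at the product end: N7-H8 0.01, 0.40, 0.91; C8-H8 0.93, 0.51, 0.00; C8-N7 0.92, 0.56, 0.05; C8-N3 1.05, 1.29, 1.68.

H8 is the hydrogen that is drawn on the amino-bearing ring carbon in the reactant and on the hydroxyl-bearing nitrogen in the product. In the vibration that carries the structure over the saddle point, N7-H8 makes up 63% of the stretching of the three forming and breaking bonds in the transition state's imaginary mode (1448i cm-1): the largest share.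

The IAO charges on the named atoms, at B3LYP-D3(BJ)/def2-SVP, in e, again at the reactant end of the path, the transition state and the product end: N3 -0.52, -0.42, -0.32; C8 0.04, -0.16, -0.16; H8 0.13, 0.21, 0.23; N7 -0.11, -0.14, -0.21.

C8 is the ring carbon next to the amino group, and in the drawn product it carries a formal negative charge beside a positively charged nitrogen. In the computed charges, on the way to the transition state C8 has become more negative by 0.20 e: the largest such shift among the named atoms.

Most of the shift in charge on the named atoms is done by the transition state.

Three of the changing bonds end at C8: the one to its hydrogen, the one to the ring nitrogen and the one to the amino nitrogen. Added up over the changing bonds that end at one atom, the Wiberg orders at the reactant end of the path, at the transition state and at the product end come to: C8 (C8-H8, C8-N7 and C8-N3): 2.90, 2.36, 1.73, at the transition state neither lowest nor highest by as much as 0.10.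

For the opening of the ring at C8-N7 with the passage of H8 in the same step, the calculation gives a 52.0 kcal/mol barrier in electronic energy above the minimum at the reactant end of the path at ωB97M-V/def2-TZVP//B3LYP-D3(BJ)/def2-SVP in the gas phase.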